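`CO/[CH:7]=[CH:3]/[CH:4]=[CH:9]/C.FC(F)[CH:5]=[O:1]`

Two bonds have to be made, C9-C5 and C7-O1, and they are drawn in `CO/[CH:7]=[CH:3]/[CH:4]=[CH:9]/C.FC(F)[CH:5]=[O:1]>>CO[C@H:7]1[CH:3]=[CH:4][C@@H:9](C)[C@@H:5](C(F)F)[O:1]1`. As drawn, nothing breaks outright. C5-O1 drops to a single bond, C3-C7 and C9-C4 each drop to a single bond, and C4-C3 rises to a double bond. The six atoms O1, C7, C3, C4, C9 and C5 end up as one ring, with a double bond between C3 and C4.

That drawing is the methoxy member, built from the diene `C/[CH:9]=[CH:4]/[CH:3]=[CH:7]/OC` and the aldehyde `[O:1]=[CH:5]C(F)F`. The phenyl member uses the diene `C/[CH:9]=[CH:4]/[CH:3]=[CH:7]/c1ccccc1` with that aldehyde. One group differs, the group on C7: a methoxy group in the one, a phenyl group in the other. The methyl group on C9 and the difluoromethyl group on C5 are common to both. C7 is itself a reacting atom, one that gains a bond, C7-O1. In the product of the methoxy member, C7 carries two oxygens; in the product of the phenyl member it carries one oxygen and the phenyl ring.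

What does swapping the group do to the height of the barrier? Does the swap show up at C7-O1, the bond on the changed atom, or at C9-C5, on the other end of the diene? How much charge sits on C7 and on O1 at the top of the climb? And where does each reaction end?

Unless something else is named, barriers are counted from the separated molecules and given in electronic energy, in the gas phase, at ωB97M-V/def2-TZVP//B3LYP-D3(BJ)/def2-SVP. For this pair, from the methoxy member to the phenyl member the barrier in electronic energy above the separated molecules at ωB97M-V/def2-TZVP//B3LYP-D3(BJ)/def2-SVP in the gas phase goes up by 5.2 kcal/mol, from 12.6 kcal/mol to 17.8 kcal/mol.

Now the two transition states, one bond at a time. By bond order is meant the Wiberg bond order in the IAO basis, by charge the IAO charge, at B3LYP-D3(BJ)/def2-SVP. C7-O1 ends on the atom holding the group, and it is the one to inspect. The two members are about the same in the C7-O1 distance, the charge on C9 and the charge on C5, all at the transition state.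

Across the diene, C9-C5 joins the carbon bearing the methyl group to the aldehyde carbon. In the calculation, C9-C5 at the transition state of the methoxy member, 2.00 Å, is longer than that bond at the transition state of the phenyl member, 1.96 Å. Which of the two new bonds has come further within each member? C9-C5 is further along than C7-O1 at the transition state of the methoxy member, and at the transition state of the phenyl member, C9-C5 is further along than C7-O1. And where do the two saddle points stand on the path? The transition state is early in both members.

Then the charge on the two atoms joined by C7-O1. On the carbon holding the group, the charge on C7 at the transition state of the methoxy member, 0.20 e, is more positive than that at the transition state of the phenyl member, 0.00 e. On the oxygen, the charge on O1 at the transition state of the phenyl member, -0.48 e, is more positive than that at the transition state of the methoxy member, -0.51 e.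

Beyond the saddle point lies the finished ring. For the step as a whole, the reaction energy in electronic energy between the separate, relaxed molecules of the two sides at ωB97M-V/def2-TZVP//B3LYP-D3(BJ)/def2-SVP in the gas phase for the methoxy member, -34.6 kcal/mol, is lower than that for the phenyl member, -30.1 kcal/mol. Back at the barriers, the geometry calculations give a pair of their own: the barrier in electronic energy above the separated molecules at B3LYP-D3(BJ)/def2-SVP in the gas phase for the phenyl member, 12.0 kcal/mol, is higher than that for the methoxy member, 7.1 kcal/mol.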